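Bonds at stake in `CC(=O)C[c:6]1[n:3][n:4][n:8](C)[n:7]1>>CC(=O)C[C:6]#[N+:7][N-:8]C.[N:3]#[N:4]`: C6-N3 and N8-N4 have to break, and the list of bonds to make from scratch is empty. C6-N7 and N4-N3 are ring bonds in the reactant and stand as triple bonds in the products as drawn.

Ring count: `CC(=O)C[c:6]1[n:3][n:4][n:8](C)[n:7]1` is a tetrazole with five ring atoms. Going round: C6, N3, N4, N8, N7, and back to C6. C6 is the ring's one carbon, and it carries the side chain: a methylene group, then a ketone carbonyl with its own methyl group. N8 carries the other methyl group. N3 and N4 are the adjacent pair of ring nitrogens with no substituent.

Now cut the ring in the drawing: C6 parts from N3, and N8 parts from N4. That gives two fragments, so one molecule goes in and two come out. Once the cuts are made, N3 and N4 are bonded to each other alone, and this fragment leaves as dinitrogen, `N#N`. The other fragment is the open chain C6, N7, N8, drawn as `C[N-:8][N+:7]#[C:6]CC(C)=O`, a nitrile imine. The two cut ends of this chain are C6 and N8. N7 and N8 remain joined, N7 carries the positive formal charge as drawn, and N8 carries the negative one. C6 holds on to the side chain and N8 to its methyl group. None of the side chain's bonds is on the list of changes.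

How high is the pass between the tetrazole and this pair of products?

No structure was relaxed in a solvent: each number there rests on single points at the gas-phase geometries and is set against the gas phase; energies are electronic, at B3LYP-D3(BJ)/def2-SVP, the barrier counted from the minimum at the reactant end of the path; 0.5 kcal/mol or less counts as about the same.

For the loss of dinitrogen, the calculation finds a barrier of 44.2 kcal/mol in the gas phase.

The ketone carbonyl stands in the side chain of both `CC(=O)Cc1nnn(C)n1` and `C[N-][N+]#CCC(C)=O`, as drawn.

In acetonitrile the conductor-like model raises the barrier by 3.5 kcal/mol and SMD raises it by 3.9 kcal/mol.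

In toluene the conductor-like model raises the barrier by 2.0 kcal/mol and SMD raises it by 2.0 kcal/mol.

In the conductor-like model the barrier comes out 1.5 kcal/mol higher in acetonitrile than in toluene.

By charge is meant the IAO charge.

The labelled atoms are the five ring atoms as drawn, C6, N3, N4, N8 and N7, with C6-N3 and N8-N4 breaking and with C6-N7 and N4-N3 standing as triple bonds in the products.

The labelled atoms bear 0.50 e less charge, whatever its sign, at the transition state than at the reactant end of the path.

Of every 100 steps computed alike whose labelled atoms bear over 0.10 e less charge, signs aside, at the transition state, acetonitrile in the conductor-like model lowers the barrier in 31, leaves it about the same in 35 and raises it in 34: this step is one of the 34 with the higher barrier; in SMD acetonitrile raises this step's barrier.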